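The bonds to be made and broken can be read from the labelled reaction: `N#CC[N:3]=[N+:2]=[N-:6].CN(C)C(=O)[CH:9]=[CH2:8]>>CN(C)C(=O)[C@@H:9]1[N:6]=[N:2][N:3](CC#N)[CH2:8]1`. As drawn, from left to right, this step is a 1,3-dipolar cycloaddition of an azide to an alkene. Two bonds form: N3-C8 joins the substituted end of the azide to the methylene end of the alkene, and N6-C9 joins the terminal nitrogen to the alkene carbon that bears the amide. N3-N2 drops to a single bond, and C8-C9 drops to a single bond. The azide `N#CC[N:3]=[N+:2]=[N-:6]` is a chain of three nitrogens, N3, N2 and N6, with a formal positive charge on N2 and a formal negative charge on N6. N3 carries a cyanomethyl group, a methylene joined to a cyano group. The alkene `[CH2:8]=[CH:9]C(=O)N(C)C` has two hydrogens on C8. C9 has one hydrogen and the carbonyl carbon of the dimethylamide group. The product `CN(C)C(=O)[C@H:9]1[CH2:8][N:3](CC#N)[N:2]=[N:6]1` is a five-membered ring of three nitrogens and two carbons, drawn with no formal charges. C9 is a stereocentre there, drawn as one configuration. One level serves throughout, B3LYP-D3(BJ)/def2-SVP, and the energies are electronic; a solvent model enters by single points alone, on the geometries optimised in the gas phase; each barrier stands above the separated molecules. From the gas phase to a conductor-like polarizable continuum model of toluene this step's barrier goes from 7.5 kcal/mol to 9.5 kcal/mol; that makes a shift of +2.0 kcal/mol. In the class as counted, 759 steps, the median of the shifts is +0.9 kcal/mol, and +0.4 kcal/mol to +1.6 kcal/mol is the span of eight in ten; this step, itself counted, lies above that span. Turning to a further step of this class, add 0.9 kcal/mol to the value in the gas phase, and the result estimates that step's barrier in the conductor-like model of toluene; that estimate has a margin of 0.7 kcal/mol, the span's greatest distance from the median; such a margin leaves the continuum model's own error aside; with 0.7 kcal/mol of margin on 0.9 kcal/mol, eight cases of ten share the sign of the shift, while its size runs from +0.4 kcal/mol to +1.6 kcal/mol. Worked through for this step, 7.5 kcal/mol plus 0.9 kcal/mol equals 8.4 kcal/mol; the calculation in the conductor-like model of toluene gives 9.5 kcal/mol, and that leaves 1.1 kcal/mol, outside the margin; with nothing added the gap would be 2.0 kcal/mol.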